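`N[CH:8]([N:1]=[O:2])[C:6](=O)O`

An amino group and one hydrogen sit on C8 of the reactant, next to a nitroso group and a carboxylic acid group, in the reaction `N[CH:8]([N:1]=[O:2])[C:6](=O)O>>N/[CH:8]=[N+:1](\[O-:2])[C:6](=O)O`. A carbon-nitrogen bond forms, a carbon-carbon bond breaks, a carbon-nitrogen single bond becomes a double bond and a nitrogen-oxygen double bond becomes a single bond: this step and the other members of its class, steps that start from one molecule, taken from a public data set and computed anew, share this pattern of bonds. The sorting looks at the changing bonds and at which of them share an atom, at nothing beyond in the molecule; the members hold up to 9 non-hydrogen atoms.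

What is the reactant? It is one open-chain molecule with seven non-hydrogen atoms. C8 is a saturated carbon, joined by single bonds to N1 and to C6. N1 holds O2 by a double bond, and C6 carries a carbonyl oxygen and a hydroxyl group.

Which bonds change between the labelled atoms? C8-C6 breaks and the new bond C6-N1 forms, so the acid group passes from carbon C8 to nitrogen N1. C8-N1 rises to a double bond, and N1-O2 drops to a single bond. At the saddle point three of the four labelled atoms, C6, C8 and N1, form a ring, and O2 lies outside it.

What is new in the product? N1 now bears three neighbours, C8, C6 and O2, and is drawn with a positive formal charge. O2 is drawn with a negative formal charge. C8 is now an unsaturated carbon with three neighbours.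

Gas phase, electronic energies, barriers from the minimum at the reactant end of the path; the geometries come from B3LYP-D3(BJ)/def2-SVP. Between B3LYP-D3(BJ)/def2-SVP and ωB97M-V/def2-TZVP this step's barrier moves by +3.8 kcal/mol: from 25.0 kcal/mol to 28.8 kcal/mol. Its class, 33 steps computed alike, has a median of +4.0 kcal/mol for that change, with eight of ten from +2.6 kcal/mol to +5.7 kcal/mol: this step lies inside that span. The barrier at ωB97M-V/def2-TZVP of a next step computed alike is estimated by its barrier at B3LYP-D3(BJ)/def2-SVP with the class's median added, give or take 1.7 kcal/mol: it held in eight of ten or more of these steps. With nothing added this step's barrier at B3LYP-D3(BJ)/def2-SVP lies 3.8 kcal/mol from the one at ωB97M-V/def2-TZVP; the class's median brings it to 29.0 kcal/mol, which is 0.2 kcal/mol off: within the allowance. This step is one of the 33 steps counted.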